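The bonds that have to be made and broken can be read from `CC(C)(C)O[C@H:2]1[CH:9]=[CH:4][CH:5]=[CH:8]1>>CC(C)(C)O[C:2]1=[CH:9][CH:4]=[CH:5][CH2:8]1`: H2-C8 forms and H2-C2 breaks. The step drawn here, read from left to right, is a [1,5]-sigmatropic hydrogen shift. The reactant, `CC(C)(C)O[CH:2]1[CH:9]=[CH:4][CH:5]=[CH:8]1`, is a five-membered carbon ring, a cyclopentadiene, that carries a tert-butoxy group on C2. C2 is the one saturated carbon of the ring: it bears the ether oxygen, H2, and the two ring carbons C9 and C8. The remaining ring atoms each carry one hydrogen. Two ring double bonds stand between C9 and C4 and between C5 and C8, and a single bond joins C4 to C5. H2 starts on C2 and ends on C8, and these two carbons are direct neighbours in the ring; the bond between them is single on both sides of the arrow. Along the other way round the ring, through C9, C4 and C5, the bonding is rewritten: C2-C9 rises to a double bond, C4-C5 rises to a double bond, C9-C4 drops to a single bond and C5-C8 drops to a single bond. The tert-butoxy group stays on C2 throughout, and its own bonds appear nowhere among those that change. The ring keeps its five carbons. In the product, `CC(C)(C)O[C:2]1=[CH:9][CH:4]=[CH:5][CH2:8]1`, C2 is a doubly bonded ring carbon bearing the ether oxygen as its one substituent, and C8 is a methylene carbon with the former H2 beside its original hydrogen. Barriers from the reactant at its lowest located minimum, in electronic energy, in the gas phase, on geometries optimised at B3LYP-D3(BJ)/def2-SVP. This step's barrier is 20.3 kcal/mol at B3LYP/def2-SVP and 21.5 kcal/mol at B3LYP-D3(BJ)/def2-SVP: it moves by +1.2 kcal/mol. Over 502 steps of the class, computed alike, that change has a median of -1.2 kcal/mol; its middle eight tenths run from -2.9 kcal/mol to +0.6 kcal/mol: this step lies over the upper end of that span. For a next step of this class computed alike: add the class's median to the barrier at B3LYP/def2-SVP and allow for 1.8 kcal/mol: so near the sum came to the barrier at B3LYP-D3(BJ)/def2-SVP in eight of ten or more of these steps. This step's own sum, 19.1 kcal/mol, misses its barrier at B3LYP-D3(BJ)/def2-SVP by 2.4 kcal/mol: more than the allowance.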